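`Brc1ccc(-[c:7]2[n:3][n:5][cH:8][n:11][n:9]2)cc1.C[C:2]#[CH:6]>>C[C:2]1=[CH:6][C@:7]2(c3ccc(Br)cc3)[N:3]=[N:5][C@H:8]1[N:11]=[N:9]2`

`Br[c:7]1[n:3][n:5][cH:8][n:11][n:9]1.C[C:2]#[CH:6]>>C[C:2]1=[CH:6][C@:7]2(Br)[N:3]=[N:5][C@H:8]1[N:11]=[N:9]2`

Taken from left to right as drawn, each of the two reactions is a Diels-Alder reaction of an azine with an alkyne.

In the 4-bromophenyl member and the bromo member alike, the left-hand side holds the same alkyne, with a methyl group at one end and a hydrogen at the other, and a six-membered ring of four nitrogen atoms and two carbon atoms. The methyl group of the alkyne stands on C2 and its hydrogen on C6. Around the ring the atoms run C7, N3, N5, C8, N11, N9, and C8 carries a hydrogen. The right-hand side of each reaction is one bicyclic molecule, in which C7 and C8 are the bridgeheads, joined through three bridges of two atoms each: N3-N5, N9-N11 and C6-C2. For both members, two bonds form, C7-C6 and C8-C2. C6-C2 is a triple bond on the left-hand side and a double bond on the right-hand side. Each of N3-N5 and N9-N11 rises to a double bond. Each of C7-N3, C7-N9, N5-C8 and N11-C8 drops to a single bond. No link between two atoms is gone from the right-hand side. The one group that is changed stands on C7, an atom whose bonds change, on both sides of each reaction. In the 4-bromophenyl member, C7 carries a 4-bromophenyl group, joined through one ring carbon, and the bromine of that group sits on the ring carbon opposite, further off from C7. In the bromo member, a bromine atom stands directly on C7.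

Reactants and products keep their gas-phase structures, and the solvent model is applied to these in a single-point calculation; lower means more negative or less positive, and a lower member is named only where the two differ by more than 1.0 kcal/mol; a reaction energy is, for both members, the difference between the separate, relaxed molecules of the two sides, left-hand side subtracted from right-hand side; what is compared throughout is the electronic reaction energy at B3LYP-D3(BJ)/def2-SVP.

In the gas phase, -34.4 kcal/mol is computed as the reaction energy of the 4-bromophenyl member, -39.5 kcal/mol as that of the bromo member; the two differ by 5.1 kcal/mol, with the bromo member the lower.

The 4-bromophenyl member's reaction energy in a conductor-like polarizable continuum model of toluene amounts to -32.9 kcal/mol, the bromo member's to -37.8 kcal/mol: the bromo member is lower in reaction energy by 4.9 kcal/mol.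

On paper, the bromo member's reaction forwards and the 4-bromophenyl member's backwards add up to an exchange, whose energy is the bromo member's reaction energy less the 4-bromophenyl member's.

Between the gas phase and the conductor-like model of toluene the shifts in reaction energy are +1.5 kcal/mol for the 4-bromophenyl member, +1.7 kcal/mol for the bromo member; with its sign, the difference is -5.1 kcal/mol before and -4.9 kcal/mol after the change, 0.2 kcal/mol apart.

Within the class (100 counted pairs from 84 reactions), signs aside, the median is 1.9 kcal/mol for a reaction energy's shift and 0.2 kcal/mol for a difference's change, and 0.4 kcal/mol bounds the change in eight pairs out of ten; 82 pairs can be ranked in the gas phase, and in the conductor-like model of toluene the ranking is unchanged in 78, reversed in none and lost, as too close, in 4; this pair is one of the pairs counted for the class.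

If a further pair from the class is to be judged, the difference in the gas phase is kept as the estimate in the conductor-like model of toluene, with 0.4 kcal/mol either way covering eight cases out of ten; of the 82 ranked pairs the ranking survives in 78; single reaction energies are shifted at least twice as much, 1.9 kcal/mol against 0.2 kcal/mol in the median; the 0.4 kcal/mol reflects how the differences scatter, not how accurate the continuum model is.

Carried over unchanged, this pair's difference would be off by 0.2 kcal/mol, within the 0.4 kcal/mol allowed; in the gas phase as in the conductor-like model of toluene, the lower reaction energy belongs to the bromo member.

How often such an estimate holds was counted on some computed cases of the class; for further cases it may hold less often.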